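What do the drawings alone tell us? One partner is `[CH-:4]=[NH2+:6]`, a carbon C4 with a formal negative charge, drawn with a double bond to N6, which bears the formal positive charge. The other is `C=C=C(C)[CH3:2]`, an allene whose substituted end holds two methyl groups; C2 is the carbon of one of them, and H2 is a hydrogen on it. The product is `C=C=C(C)[CH2:2][CH2:4][NH2:6]`. Reading from left to right, C2-H2 breaks, C4-H2 forms and C2-C4 forms. In effect C4 has come in between C2 and the former H2, and the allene unit is drawn unchanged on both sides. C2, C4 and H2 make up a ring of three atoms at the transition state, while N6 stands outside it.

How far apart are these three atoms at the saddle point, and what can be known of that before this case is treated by itself? For that a set of related reactions is wanted, and it has to be clear what relates them.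

The class is defined by the bonds that form, break and change their bond order (C4-H2 and C2-C4 form, C2-H2 breaks, and C4-N6 changes its bond order), by two reactant molecules and by the RGD1 data set, computed anew at B3LYP-D3(BJ)/def2-SVP; nothing else is shared by rule. The numbers of the class are counted over 36 of the reactions of this class from the RGD1 data set that we have computed anew, each with a path of our own that joins its two ends.

Which lengths does that set offer? For the breaking bond the count yields a median C2-H2 length of 1.45 Å at the transition states of the class and a 10th-percentile C2-H2 length of 1.36 Å. For the new carbon-carbon bond there is a 90th-percentile C2-C4 length of 2.43 Å.

What do these counts say for the present case when it is left out of them? For the hydrogen's new bond, the class card's estimate of 1.22 Å for C4-H2 at the transition state, made without this reaction, came out 0.02 Å too short. For the carbon-carbon contact, the class card's estimate of 2.29 Å for C2-C4 at the transition state, made without this reaction, came out 0.17 Å too short. For the bond that is given up, the class card's estimate of 1.45 Å for C2-H2 at the transition state, made without this reaction, came out 0.03 Å too short. The optimised saddle point itself has 1.24 Å for C4-H2 and 2.46 Å for C2-C4 and 1.48 Å for C2-H2 at the transition state.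

Lengths of unlike bonds are awkward to set side by side, and a common measure is needed: the bond orders are of Wiberg's kind, in the IAO basis, at B3LYP-D3(BJ)/def2-SVP. Which of the three bonds has come furthest? By that measure, at the transition state, C2-H2 and C4-H2 are about equally far along, and C4-H2 is further along than C2-C4 at the transition state. Where on the path does the saddle point lie? In the calculation, the saddle point is central.

Now the height. What exactly is being counted? The convention comes once: unless something else is named, an energy here is an electronic energy at ωB97M-V/def2-TZVP on geometries from B3LYP-D3(BJ)/def2-SVP in the gas phase, and a barrier is counted from the complex of the two partners. The anchor is a median barrier of the class of 29.7 kcal/mol in electronic energy above the complex of the two partners, and toward the bottom of the spread stands a 10th-percentile barrier of the class of 23.3 kcal/mol.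

What does the card say for this reaction? As it turned out, the class card's estimate of 29.8 kcal/mol for the barrier in electronic energy above the complex of the two partners at ωB97M-V/def2-TZVP//B3LYP-D3(BJ)/def2-SVP in the gas phase, made without this reaction, came out 3.1 kcal/mol too high. How good is such an estimate across the counted set? The test gives a mean absolute error of 5.3 kcal/mol for the card's own estimate of the barrier in electronic energy (the median of the other members), each member left out in turn, and for 33% of the members the left-out estimate lies within two kcal/mol of the calculated barrier.

What, finally, does this reaction's own path show? Its two ends are separated by a reaction energy of -50.4 kcal/mol in electronic energy between the minima at the two ends of the path at ωB97M-V/def2-TZVP//B3LYP-D3(BJ)/def2-SVP in the gas phase. The climb to the saddle point comes out as a barrier of 26.7 kcal/mol in electronic energy above the complex of the two partners at ωB97M-V/def2-TZVP//B3LYP-D3(BJ)/def2-SVP in the gas phase.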